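Take the bonds to be made and broken in `CO[C:1](=[CH2:9])[CH-:6][N+:2]#[C:7]c1ccccc1F>>CO[C:1]1=[CH:6][N:2]=[C:7](c2ccccc2F)[CH2:9]1`, and take none of them on trust. C7-C9 forms. The drawing marks no bond as lost outright: N2 stays joined to C6 and to C7, and C1 stays joined to C6 and to C9. C1-C9 drops to a single bond, and C6-C1 rises to a double bond. C7-N2 is drawn triple on the left and double on the right. C6-N2 is drawn single on both sides, so the drawing alone says nothing about it.

Now the ends of the new bond. C7 carries the fluorinated benzene ring and is bonded to N2. C9 is the methylene end of the vinyl unit on C1, and C1 also carries the methoxy group. On the left, C7 reaches C9 only through the chain N2, C6, C1. C6 bears the formal negative charge there and N2 the formal positive charge; the product as drawn is neutral at both atoms. The drawn product holds a five-membered ring.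

The step drawn here, read from left to right, is a 1,5-electrocyclisation of a C-vinyl nitrile ylide.

A drawing fixes which atoms are joined, and a sceptic wants distances and energies besides. Two conventions need stating before any figure is trusted. The level is B3LYP-D3(BJ)/def2-SVP in the gas phase, the energies are given in electronic energy and a barrier is counted from the minimum at the reactant end of the path, unless something else is named. The bond orders are of Wiberg's kind, in the IAO basis.

The bond to hold to account is C7-C9. Where does the transition state lie? 32% of the stretch of the path in which the bonds change lies before the transition state. How long is C7-C9 at that point? 32% into the stretch of the path in which the bonds change, the electronic energy at B3LYP-D3(BJ)/def2-SVP in the gas phase stands at 13.2 kcal/mol above the minimum at the reactant end of the path; C7-C9 is 2.41 Å long (bond order 0.31).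

How high is the barrier? The climb comes out as a 13.2 kcal/mol barrier at B3LYP-D3(BJ)/def2-SVP in the gas phase, in electronic energy, above the minimum at the reactant end of the path. A check at a second level returns an 11.7 kcal/mol barrier at ωB97M-V/def2-TZVP//B3LYP-D3(BJ)/def2-SVP in the gas phase, in electronic energy, above the minimum at the reactant end of the path.

How far has the bond change come at the transition state? Judged by how far the bond change has come at the transition state, 26% (under 40% early, over 60% late), the transition state is early; the per cent of the stretch says where it lies on the way, which is another measure. Along the path the bonds change in one stage.

Where does C7-C9 reach the midpoint of its change? C7-C9 reaches half of its change at 51% of the stretch of the path in which the bonds change.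

How long is C7-C9 on the far side of the saddle? 76% into the stretch of the path in which the bonds change, the electronic energy at B3LYP-D3(BJ)/def2-SVP in the gas phase stands at 3.7 kcal/mol below the minimum at the reactant end of the path; C7-C9 is 1.90 Å long (bond order 0.80). From the point at 76% of that stretch the energy has 32.2 kcal/mol yet to fall to the minimum at the product end of the path. The calculation gives a reaction energy of -35.9 kcal/mol at B3LYP-D3(BJ)/def2-SVP in the gas phase, in electronic energy, between the minima at the two ends of the path.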